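What can be read off the drawings before any energy is known? In `C[N-:4][N+:1]#[C:8]C(F)(F)F` the carbon C8 bears a trifluoromethyl group and the nitrogen N4 bears a methyl group, with N1 between them. In `[CH:3]#[C:6]OC` the carbon C6 bears a methoxy group, and C3 bears only a hydrogen. The product `CO[c:6]1[cH:3][n:4](C)[n:1][c:8]1C(F)(F)F` is a ring of five atoms. To reach it, C8-C6 forms and N4-C3 forms, and C6-C3 and N1-C8 each drop to a double bond.

How high would the climb be, judged from these groups alone? The forecaster reasoned that the trifluoromethyl group pulls density out of the dipole and that the methoxy group pushes density into the alkyne. It reasoned that the alkyne would therefore donate into the dipole, a good match for the rate. The forecaster thought that this orientation, which joins C8 to the methoxy-bearing C6, should be the poorer orbital match of the two possible ones. It expected a barrier somewhat above that of the best-matched orientation. For the reaction energy, the forecaster argued that trading a triple bond and a high-energy dipole for two sigma bonds and a pyrazole ring should release much energy.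

Which barrier is meant has to be fixed before any value: energies are given in electronic energy at ωB97M-V/def2-TZVP//B3LYP-D3(BJ)/def2-SVP in the gas phase, unless something else is named, and a barrier is counted from the separated molecules. On that convention the saddle point stands at a barrier of 8.9 kcal/mol in electronic energy above the separated molecules at ωB97M-V/def2-TZVP//B3LYP-D3(BJ)/def2-SVP in the gas phase. The blind forecast of 14.0 kcal/mol for the barrier in electronic energy above the separated molecules at ωB97M-V/def2-TZVP//B3LYP-D3(BJ)/def2-SVP in the gas phase was 5.1 kcal/mol too high. Across the whole step the calculation finds a -120.8 kcal/mol reaction energy in electronic energy between the separate, relaxed molecules of the two sides at ωB97M-V/def2-TZVP//B3LYP-D3(BJ)/def2-SVP in the gas phase. As for that energy, the blind forecast of -76.0 kcal/mol for the reaction energy in electronic energy between the separate, relaxed molecules of the two sides at ωB97M-V/def2-TZVP//B3LYP-D3(BJ)/def2-SVP in the gas phase was 44.8 kcal/mol too high.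

What does the kind of energy do to the barrier? With vibrations in their ground state, going from electronic energy to electronic energy with zero-point energy at B3LYP-D3(BJ)/def2-SVP in the gas phase moves the barrier, counted from the separated molecules, by 0.4 kcal/mol, which counts as about the same. One kind further, going from electronic energy to enthalpy at B3LYP-D3(BJ)/def2-SVP in the gas phase moves the barrier, counted from the separated molecules, by 0.2 kcal/mol, which counts as about the same. Next, going from electronic energy to free energy (harmonic, 1 atm) at B3LYP-D3(BJ)/def2-SVP in the gas phase raises the barrier, counted from the separated molecules, by 13.3 kcal/mol. The result is a barrier of 22.1 kcal/mol in free energy (harmonic, 1 atm) above the separated molecules at ωB97M-V/def2-TZVP//B3LYP-D3(BJ)/def2-SVP in the gas phase. With the low modes handled differently, the same saddle point has a barrier of 22.4 kcal/mol in free energy (low modes after Grimme, 1 atm) above the separated molecules at ωB97M-V/def2-TZVP//B3LYP-D3(BJ)/def2-SVP in the gas phase. The standard state of a free energy of dissolved species is the fixed reference concentration at which every species is taken. With the standard state changed, the harmonic treatment yields a barrier of 20.2 kcal/mol in free energy (harmonic, 1 M) above the separated molecules at ωB97M-V/def2-TZVP//B3LYP-D3(BJ)/def2-SVP in the gas phase.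

From where is the count taken? The two partners can meet in a complex ahead of the saddle point, and from there the computed value is a barrier of 12.4 kcal/mol in electronic energy above the complex of the two partners at ωB97M-V/def2-TZVP//B3LYP-D3(BJ)/def2-SVP in the gas phase. In free energy the same zero leads to a barrier of 15.0 kcal/mol in free energy (harmonic, 1 atm) above the complex of the two partners at ωB97M-V/def2-TZVP//B3LYP-D3(BJ)/def2-SVP in the gas phase. How far apart do the two zeros lie at the level of the geometry? There, counted from the complex of the two partners the barrier in electronic energy at B3LYP-D3(BJ)/def2-SVP in the gas phase is 5.5 kcal/mol higher than counted from the separated molecules. Keep basis-set superposition in mind: with a double-zeta basis, partners that sit close use each other's basis functions, so the complex and the saddle point both come out a few kcal/mol too low relative to the separated molecules.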